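Exam question: follow the step `O=C[C:8]#[N+:4][S-:5].C[C:1](C)=[CH:2]CC#N>>C[C:1]1(C)[C:8](C=O)=[N:4][S:5][C@@H:2]1CC#N` along its path, from the reactant end to the product end, and say where the transition state lies and how high the barrier is.

Start with the left-hand side. In `O=C[C:8]#[N+:4][S-:5]` the reacting unit is a chain of three atoms, C8, N4 and S5. C8 is triply bonded to N4, and N4 is singly bonded to S5; N4 carries a formal positive charge and S5 a formal negative charge. C8 bears the formyl group, and S5 carries no substituent. In `C[C:1](C)=[CH:2]CC#N` the reacting unit is the double bond between C1 and C2. C1 bears two methyl groups. C2 bears one hydrogen and a methylene group, and that methylene group carries the cyano group.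

On the right-hand side stands `C[C:1]1(C)[C:8](C=O)=[N:4][S:5][C@@H:2]1CC#N`. C8 is now joined to C1, and S5 to C2, so a ring closes. The drawn ring has five members. Two bonds form, C8-C1 and S5-C2. C1-C2 drops to a single bond, and C8-N4, drawn triple on the left, stands double on the right. The formal charges on N4 and S5 are gone from the drawing. C1 still bears both methyl groups, C8 the formyl group, and C2 the methylene group with its cyano group; C2 is drawn as a stereocentre.

The step drawn here, read from left to right, is a 1,3-dipolar cycloaddition of a nitrile sulfide to an alkene.

Now the calculation. The level is B3LYP-D3(BJ)/def2-SVP in the gas phase and the energies are given in electronic energy, unless something else is named; a barrier is counted from the complex of the two partners. Bond orders are Wiberg bond orders in the IAO basis. The path has a single stage.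

Where does the transition state lie? The transition state lies at 29% of the stretch of the path in which the bonds change. The atoms to look at there are C8 with C1 and S5 with C2: 29% into the stretch of the path in which the bonds change, the electronic energy at B3LYP-D3(BJ)/def2-SVP in the gas phase stands at 10.7 kcal/mol above the complex of the two partners; C8-C1 is 2.25 Å long (bond order 0.27), S5-C2 is 2.82 Å long (0.22).

How high is the barrier? The calculation gives a 10.7 kcal/mol barrier in electronic energy above the complex of the two partners at B3LYP-D3(BJ)/def2-SVP in the gas phase, and right beside it stands a 13.6 kcal/mol barrier in electronic energy above the complex of the two partners at ωB97M-V/def2-TZVP//B3LYP-D3(BJ)/def2-SVP in the gas phase.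

How far have the two forming bonds moved at the transition state? The two forming bonds have made 26% of their change in bond order at the transition state, on average: by that measure (under 40% early, over 60% late) it is early; where it lies on the way, in per cent of the stretch, is another measure.

Beyond the saddle point, the labels to watch are again C8-C1 and S5-C2: 74% into the stretch of the path in which the bonds change, the electronic energy at B3LYP-D3(BJ)/def2-SVP in the gas phase stands at 12.5 kcal/mol below the complex of the two partners; C8-C1 is 1.64 Å long (bond order 0.88), S5-C2 is 2.46 Å long (0.73).

The point at 74% of that stretch is not the path's end: its energy stands 27.9 kcal/mol above the minimum at the product end of the path. The calculation yields a -40.4 kcal/mol reaction energy in electronic energy between the minima at the two ends of the path at B3LYP-D3(BJ)/def2-SVP in the gas phase. With the geometries unchanged, a better level, ωB97M-V/def2-TZVP, gives this step a reaction energy of -52.4 kcal/mol.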